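The bonds to be made and broken are named by the atom labels of the step `C[C:6](=[O:2])[C:9](c1ccco1)=[C:5]=[O:3].C[C:10](C(F)(F)F)=[O:8]>>C[C:6]1=[C:9](c2ccco2)[C:5](=[O:3])[O:8][C@:10](C)(C(F)(F)F)[O:2]1`. The step drawn here, read from left to right, is a [4+2] cycloaddition of an alpha-oxoketene with a carbonyl compound to a 1,3-dioxin-4-one.

What are the two molecules on the left? One is a ketene, with C5 joined by a double bond to C9 and by another to O3. C9 is also bonded to a ketone carbonyl, C6 double-bonded to O2. The other molecule is trifluoroacetone, a ketone whose carbonyl is C10 double-bonded to O8.

What stands on the right? One molecule, in which the two starting molecules are joined through both of their carbonyl oxygens. It holds a new ring of six atoms, with two oxygens and four carbons.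

Which bonds are new? Two bonds form. O2-C10 joins the oxygen of the first molecule's ketone to the carbonyl carbon of trifluoroacetone. C5-O8 joins the central carbon of the ketene to the oxygen of trifluoroacetone.

Which bonds are gone? No bond breaks outright, and no atom leaves. O2-C6, C9-C5 and C10-O8 each drop to a single bond, and C6-C9 rises to a double bond.

What sits at the reacting atoms? C6 bears a methyl group. C9 bears a furan ring, attached through the carbon next to the ring oxygen. C10 bears a methyl group and a trifluoromethyl group. In the product C10 is a stereocentre, drawn as one of its two mirror forms.

The class is one in which two molecules become one; energies, geometries and harmonic frequencies alike come from B3LYP-D3(BJ)/def2-SVP, gas phase; each reaction energy is the difference between the separate, relaxed molecules of the two sides: what the product side has, less what the reactant side has; each species counts as an ideal gas at 1 atm, 298.15 K. This step's reaction energy is -34.8 kcal/mol in electronic energy and -14.7 kcal/mol in free energy: a correction of +20.1 kcal/mol. The entropy term alone comes to +17.1 kcal/mol: the product is one molecule where two moved and turned freely, and that motion is now vibration; zero-point energy and thermal enthalpy make up the other +3.0 kcal/mol of the correction. Over 22,021 computed steps of every class in which two molecules become one (up to 28 non-hydrogen atoms), the median of the corrections is +18.1 kcal/mol and four in five fall between +16.1 kcal/mol and +19.7 kcal/mol; without a class to go by, the estimate is the electronic reaction energy plus 18.1 kcal/mol, give or take 2.0 kcal/mol. That count is mostly of cycloadditions, though, and a whole class of any kind can lie outside its margin, often at about 15 kcal/mol. +19.7 kcal/mol is the median correction of 473 counted steps of this one class; four in five of them lie from +18.8 kcal/mol to +20.5 kcal/mol; this step lies inside that range. With the class known, add 19.7 kcal/mol to a further step's electronic reaction energy to get the one in free energy, with a margin of 0.9 kcal/mol, as far as that range reaches from the median; such a margin covers the correction alone and says nothing of how accurate either reaction energy is. Worked on this step, the rule by the count of molecules gives -16.7 kcal/mol; computed: -14.7 kcal/mol; 2.0 kcal/mol apart, inside the count's margin of 2.0 kcal/mol. The class's rule, worked likewise: -34.8 kcal/mol plus 19.7 kcal/mol gives -15.1 kcal/mol, 0.4 kcal/mol from the computed -14.7 kcal/mol, inside the class's margin of 0.9 kcal/mol; of the two the class's rule lands nearer.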